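I read the drawing first. `C/[N:9]=[C:7](/[O:6][c:5]1ccc(OC)cc1)C(F)(F)F` is the methoxy member. An aryl ring is joined through its carbon C5 to O6. O6 is bonded to C7. C7 carries the trifluoromethyl group and a double bond to N9. N9 carries a methyl group. I commit to the bonds now. C5-N9 forms. C5-O6 breaks. O6-C7 rises to a double bond, and C7-N9 drops to a single bond. The aryl ring moves from oxygen to nitrogen.

Now the one change. The nitro member is `C/[N:9]=[C:7](/[O:6][c:5]1ccc([N+](=O)[O-])cc1)C(F)(F)F`. Its nitro group stands where the methoxy group stands in the other member. That place is the ring carbon across from C5, para to it. The group touches no atom of a changing bond and no neighbour of one.

The forecaster reasoned that N9 would add to C5 and put negative charge into the ring. The forecaster argued that a para nitro group could accept that charge through the ring. The forecaster thought that a para methoxy group would push electron density toward C5 and destabilize that charge. It reasoned that no solvent would screen the charge. The forecaster concluded that the nitro member would have the lower barrier. It guessed a figure for the gap as well.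

The level is ωB97M-V/def2-TZVP//B3LYP-D3(BJ)/def2-SVP in the gas phase and the energies are given in electronic energy, unless something else is named; a barrier is counted from the reactant at its lowest located minimum. The blind forecast that the nitro member would have the lower barrier holds: the barrier in electronic energy above the reactant at its lowest located minimum at ωB97M-V/def2-TZVP//B3LYP-D3(BJ)/def2-SVP in the gas phase for the nitro member, 39.7 kcal/mol, is lower than that for the methoxy member, 46.0 kcal/mol. On the size of the gap, the blind forecast of 8.0 kcal/mol for the gap by which the nitro member would lie below the other, both barriers taken in electronic energy above the reactant at its lowest located minimum at ωB97M-V/def2-TZVP//B3LYP-D3(BJ)/def2-SVP in the gas phase, came out 1.7 kcal/mol too large, which counts as a hit. In the calculation, the barrier in electronic energy above the reactant at its lowest located minimum at ωB97M-V/def2-TZVP//B3LYP-D3(BJ)/def2-SVP in the gas phase of the methoxy member lies 6.3 kcal/mol above that of the nitro member.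

Now I open the two transition states. Bond orders are Wiberg bond orders in the IAO basis and charges are IAO charges, at B3LYP-D3(BJ)/def2-SVP. Both bonds that form or break here touch C5, the atom across from the group. I take C5-N9 now. The share of its change in bond order that C5-N9 has made at the transition state of the nitro member, 49%, and that at the transition state of the methoxy member, 45%, are about the same. I move on to C5-O6. The share of its change in bond order that C5-O6 has made at the transition state of the nitro member, 42%, is smaller than that at the transition state of the methoxy member, 50%. I stay with the methoxy member for one look. At the transition state of the methoxy member, C5-O6 and C5-N9 are about equally far along. I step back to both members. The transition state is central in both members.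

Then the charges on the outer ends of these two bonds. N9 comes now. The charge on N9 at the transition state of the methoxy member, -0.24 e, is more negative than that at the transition state of the nitro member, -0.20 e. O6 is next. The charge on O6 at the transition state of the methoxy member, -0.39 e, is more negative than that at the transition state of the nitro member, -0.36 e.

Where does the step end? By the calculation, the reaction energy in electronic energy between the separate, relaxed molecules of the two sides at ωB97M-V/def2-TZVP//B3LYP-D3(BJ)/def2-SVP in the gas phase for the methoxy member, -22.6 kcal/mol, is lower than that for the nitro member, -19.8 kcal/mol.

I come back to C5, the atom that both bonds share. The charge on C5 at the transition state of the nitro member, 0.26 e, is more positive than that at the transition state of the methoxy member, 0.21 e. Does the charge on C5 go along with the barrier here?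

In this pair the lower barrier in electronic energy above the reactant at its lowest located minimum at ωB97M-V/def2-TZVP//B3LYP-D3(BJ)/def2-SVP in the gas phase goes with the more positive charge on C5 at the transition state.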